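`N#CCC(=O)[N:4]1[CH:5]=[CH:2][CH2:7]1`

The reactant holds a four-membered ring, and its nitrogen carries an acyl group. That nitrogen is N4, bonded to the carbonyl carbon, and beyond the carbonyl stand a methylene group and a cyano group. C5 sits next to N4 and is joined to C2 by a double bond. C7 is a methylene end, bonded to both C2 and N4.

The step as drawn is `N#CCC(=O)[N:4]1[CH:5]=[CH:2][CH2:7]1>>N#CCC(=O)/[N:4]=[CH:5]/[CH:2]=[CH2:7]`.

As drawn, from left to right, this step is a ring opening of N-acyl-2-azetines to N-acyl-1-azadienes.

Which bonds change in the drawing? N4-C7 breaks. N4-C5 rises to a double bond, C2-C7 rises to a double bond, and C5-C2 drops to a single bond. Between these two structures lies one saddle point. How high is it, and which of the several numbers for its height is meant by the word barrier?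

The count opens with the bare electronic energy. Unless something else is named, an energy here is an electronic energy at ωB97M-V/def2-TZVP on geometries from B3LYP-D3(BJ)/def2-SVP in the gas phase and a barrier is counted from the reactant at its lowest located minimum. On that footing the calculation finds a 34.0 kcal/mol barrier in electronic energy above the reactant at its lowest located minimum at ωB97M-V/def2-TZVP//B3LYP-D3(BJ)/def2-SVP in the gas phase.

What does the vibrational ladder add, rung by rung? The zero-point correction brings a 32.2 kcal/mol barrier in electronic energy with zero-point energy above the reactant at its lowest located minimum at ωB97M-V/def2-TZVP//B3LYP-D3(BJ)/def2-SVP in the gas phase. The next rung is enthalpy, where the step carries a 32.2 kcal/mol barrier in enthalpy above the reactant at its lowest located minimum at ωB97M-V/def2-TZVP//B3LYP-D3(BJ)/def2-SVP in the gas phase. Free energy comes after that, with a 32.2 kcal/mol barrier in free energy (harmonic, 1 atm) above the reactant at its lowest located minimum at ωB97M-V/def2-TZVP//B3LYP-D3(BJ)/def2-SVP in the gas phase. The barrier, counted from the reactant at its lowest located minimum, falls by 1.8 kcal/mol when free energy (harmonic, 1 atm) takes the place of electronic energy at B3LYP-D3(BJ)/def2-SVP in the gas phase.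

And the low vibrational modes, once they get their own treatment? Here the calculation places a 32.2 kcal/mol barrier in free energy (low modes after Grimme, 1 atm) above the reactant at its lowest located minimum at ωB97M-V/def2-TZVP//B3LYP-D3(BJ)/def2-SVP in the gas phase.

What remains is the reference state. The standard state of a free energy is the reference to which every species is referred: a stated concentration for a dissolved species, a stated pressure for a gas. With the reference moved to a concentration, the harmonic count becomes a 32.2 kcal/mol barrier in free energy (harmonic, 1 M) above the reactant at its lowest located minimum at ωB97M-V/def2-TZVP//B3LYP-D3(BJ)/def2-SVP in the gas phase. The count with treated low modes becomes a 32.2 kcal/mol barrier in free energy (low modes after Grimme, 1 M) above the reactant at its lowest located minimum at ωB97M-V/def2-TZVP//B3LYP-D3(BJ)/def2-SVP in the gas phase.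

From where is all this counted? A single molecule enters the step, and every number so far starts from the reactant at its lowest located minimum. The minimum at the reactant end of the path is a starting point of its own, and from there the calculation counts a 34.0 kcal/mol barrier in electronic energy above the minimum at the reactant end of the path at ωB97M-V/def2-TZVP//B3LYP-D3(BJ)/def2-SVP in the gas phase.

Where does the step lead?

The step has a reaction energy of -9.3 kcal/mol in electronic energy between the minima at the two ends of the path at ωB97M-V/def2-TZVP//B3LYP-D3(BJ)/def2-SVP in the gas phase.

The calculation also reports a reaction energy of -10.0 kcal/mol in electronic energy between the minima at the two ends of the path at B3LYP-D3(BJ)/def2-SVP in the gas phase.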